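What can be read off the drawing before any number is asked for? The reactant `N[C@H:3]([OH:9])[C@@H:4](N)[CH:6]=O` is a chain of three carbons. C3 bears an amino group and the hydroxyl oxygen O9. Its neighbour C4 bears a second amino group and the aldehyde carbon C6. The products are `N/[CH:3]=[CH:4]\N` and `O=[CH:6][OH:9]`. To get there, C6-O9 forms, C4-C6 breaks and C3-O9 breaks, while C3-C4 rises to a double bond. The atoms O9, C3, C4 and C6 make a ring of four atoms at the transition state.

What would somebody say who had only this drawing? The forecaster reasoned that a ring of four reacting atoms should make the barrier high. It thought that the amino group on C3 would help the carbon-oxygen bond there to open, and that the amino group on C4 would support the new double bond. It reasoned that the aldehyde carbon would accept the incoming oxygen readily. The forecaster expected the oxygen to bind to C6 before leaving C3, with the cleavages coming in a second stage. It guessed a transition state near the middle of the path, where the new bond would be partly made and the old bonds would be stretched but intact.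

Each of these claims needs a number, and the numbers need their conventions. On energies, barriers are counted from the minimum at the reactant end of the path; unless something else is named they are given in electronic energy, in the gas phase, at B3LYP-D3(BJ)/def2-SVP. On bonds, by bond order is meant the Wiberg bond order in the IAO basis.

Where do the three bonds around O9 and C6 stand at the start of the stretch? The calculation gives a clear starting picture: 2% into the stretch of the path in which the bonds change, the electronic energy at B3LYP-D3(BJ)/def2-SVP in the gas phase stands at 12.0 kcal/mol above the minimum at the reactant end of the path; C6-O9 is 2.28 Å long (bond order 0.06), C4-C6 is 1.54 Å long (0.93), C3-O9 is 1.49 Å long (0.86).

The next thing to know is where the top of the path sits. According to the calculation, the transition state lies at 54% of the stretch of the path in which the bonds change. On that question, the blind forecast that the transition state would be central holds: judged by how far the bond changes have come, the transition state is central.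

How high is that top? The calculation gives a 46.6 kcal/mol barrier in electronic energy above the minimum at the reactant end of the path at B3LYP-D3(BJ)/def2-SVP in the gas phase. A second functional on the same geometry gives a 46.9 kcal/mol barrier in electronic energy above the minimum at the reactant end of the path at ωB97M-V/def2-TZVP//B3LYP-D3(BJ)/def2-SVP in the gas phase. On the height, the blind forecast of 42.0 kcal/mol for the barrier in electronic energy above the minimum at the reactant end of the path at B3LYP-D3(BJ)/def2-SVP in the gas phase came out 4.6 kcal/mol too low.

Beyond the top, the bond to watch is the carbon-carbon bond that still ties the aldehyde carbon to the chain, next to the two bonds of O9. On the way to the products, 75% into the stretch of the path in which the bonds change, the electronic energy at B3LYP-D3(BJ)/def2-SVP in the gas phase stands at 40.0 kcal/mol above the minimum at the reactant end of the path; C6-O9 is 1.46 Å long (bond order 0.85), C4-C6 is 1.86 Å long (0.45), C3-O9 is 2.51 Å long (0.01).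

Which of the bonds can be put in sequence? For the carbon-carbon bond the calculation gives two statements. Along the path C4-C6 lags behind C6-O9. Likewise, along the path C3-O9 changes before C4-C6. The positions behind this can be named for each bond: C3-O9 is half changed at 36% of the stretch of the path in which the bonds change, C6-O9 is half changed at 46% of that stretch, and C4-C6 is half changed at 73% of that stretch. C3-O9 is thus already more than half broken at the transition state, further along than the stretched but intact bond that the forecaster guessed.

That leaves the two bonds of O9 against each other. On their sequence, the blind forecast that C6-O9 would change before C3-O9 along the path has the numbers leaning against it: they put C3-O9 ahead, though not by enough on every measure for a firm call.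

And does the path divide into parts? On its shape, the forecast that the path would run in two stages does not hold: along the path the bonds change in one stage.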